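The reactant `C=C1[C@H:8]([O-:7])[C@H:5]([CH3:3])[N@H+:6]1C` is a four-membered ring. In it the positively charged nitrogen N6 carries a methyl group and a hydrogen, and it is bonded to C5. C5 bears the methyl carbon C3, one of whose hydrogens is H3. The neighbouring ring carbon C8 carries the negatively charged oxygen O7, and the remaining ring carbon bears an exocyclic methylene group.

Which bonds have to change to reach `[CH2:3]=[CH:5][CH:8]([OH:7])C(=C)[NH:6]C`? O7-H3 forms, C3-H3 breaks and N6-C5 breaks, which opens the ring. C5-C3 rises to a double bond. Both formal charges vanish in the drawn product.

Which of the two breaking bonds should be further gone at the saddle point? The forecaster reasoned that loosening the bond to nitrogen at the outset would leave a poorly stabilised cation on C5. It reasoned that moving the hydrogen would build carbanion character on C3, which would be relieved at once by expelling the nitrogen. The forecaster judged the alkoxide to be a very strong base without a medium around it, so the hydrogen transfer was expected to run in front. The methyl carbon-hydrogen bond should therefore be clearly stretched, while the ring bond to nitrogen should have lengthened only in part.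

What does the geometry look like? The calculation gives lengths of 1.23 Å for O7-H3 and 1.63 Å for N6-C5 and 1.46 Å for C3-H3 at the transition state. On the ring bond: the forecast of 1.85 Å for N6-C5 came out 0.22 Å too long. On the bond to hydrogen: the forecast of 1.40 Å for C3-H3 came out 0.06 Å too short, which counts as a hit.

How far has each bond come? Here the bond orders are of Wiberg's kind, in the IAO basis and the charges are IAO charges, at B3LYP-D3(BJ)/def2-SVP. By this count C3-H3 has covered 53% of the way to its product bond order at the transition state, and N6-C5 has covered 15% of the way to its product bond order. On the comparison of the two: the blind forecast that C3-H3 would be further along than N6-C5 at the transition state holds: at the transition state, C3-H3 is further along than N6-C5. As for the sequence, along the path C3-H3 changes before N6-C5.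

What moves in the imaginary mode? The calculation finds a single imaginary frequency of 1307i cm-1, and of the stretching of the three forming and breaking bonds in the imaginary mode, N6-C5 makes up 0%.

How high should the climb be? The forecaster expected the cancelling of the two charges and the opening of the small ring to keep the barrier down, although the hydrogen would come from an unactivated methyl group.

For the energies, barriers are counted from the minimum at the reactant end of the path; unless something else is named they are given in electronic energy, in the gas phase, at ωB97M-V/def2-TZVP//B3LYP-D3(BJ)/def2-SVP. The calculation gives a barrier of 18.6 kcal/mol in electronic energy above the minimum at the reactant end of the path at ωB97M-V/def2-TZVP//B3LYP-D3(BJ)/def2-SVP in the gas phase. The step ends with a reaction energy of -45.8 kcal/mol in electronic energy between the minima at the two ends of the path at ωB97M-V/def2-TZVP//B3LYP-D3(BJ)/def2-SVP in the gas phase. On the height of the climb: the blind forecast of 20.0 kcal/mol for the barrier in electronic energy above the minimum at the reactant end of the path at ωB97M-V/def2-TZVP//B3LYP-D3(BJ)/def2-SVP in the gas phase came out 1.4 kcal/mol too high, which counts as a hit.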